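A: Start from the drawings. The reactant is `[H]/[N:4]=[C:8](/C)[C@H:3](N)[O:2]O` and the product is `C[C@@:8]1([O:2]O)[NH:4][C@@H:3]1N`. Reading one against the other, C3-N4 forms and C8-O2 forms, while C3-O2 breaks. The hydroperoxy group leaves C3 and ends on C8, and N4 closes a three-membered ring with C3 and C8. Which other reactions change the same bonds?

B: There is a card for that question.

The members of the class share this much: C3-N4 and C8-O2 form, C3-O2 breaks, and C8-N4 changes its bond order, from one reactant molecule, in the RGD1 data set, computed anew at B3LYP-D3(BJ)/def2-SVP. Nothing else is shared by rule. The numbers of the class are counted over 47 of the reactions of this class from the RGD1 data set that we have computed anew, each with a path of our own that joins its two ends.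

A: Then geometry comes next. How far apart do such saddle points hold the atoms that change partners?

B: For the nitrogen contact the spread runs from a 10th-percentile C3-N4 length of 1.50 Å at the transition states of the class to a 90th-percentile C3-N4 length of 2.41 Å. The oxygen's new contact has a median C8-O2 length of 1.72 Å. For the bond that oxygen gives up, the spread goes from a 10th-percentile C3-O2 length of 1.67 Å to a 90th-percentile C3-O2 length of 2.28 Å.

A: What does that yield for our molecule, before its own saddle point is looked at?

B: Bond by bond, with the miss told in the same breath. For the ring closure, the class card's estimate of 2.18 Å for C3-N4 at the transition state, made without this reaction, came out 0.20 Å too short. For the arriving oxygen, the class card's estimate of 1.71 Å for C8-O2 at the transition state, made without this reaction, came out 0.02 Å too short. For the departing oxygen, the class card's estimate of 2.17 Å for C3-O2 at the transition state, made without this reaction, came out 0.19 Å too short.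

A: And the optimised saddle point itself?

B: Its reacting atoms form a ring of four atoms, and it shows lengths of 2.38 Å for C3-N4 and 1.73 Å for C8-O2 and 2.36 Å for C3-O2 at the transition state.

A: So O2 sits between its two carbons. Which of the two is it nearer to?

B: C3-O2 at the transition state, 2.36 Å, is longer than C8-O2, 1.73 Å.

A: Distances are one yardstick. How far has each bond changed, and by what yardstick is that told?

B: Here the bond orders are of Wiberg's kind, in the IAO basis, at B3LYP-D3(BJ)/def2-SVP. By that count, at the transition state, C8-O2 is less advanced than C3-O2, and at the transition state, C8-O2 is further along than C3-N4.

A: Where along the path does the saddle point lie?

B: As the calculation finds, the transition state is central.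

A: Now the energies. On what footing are they given?

B: The convention, said once: energies are given in electronic energy at ωB97M-V/def2-TZVP//B3LYP-D3(BJ)/def2-SVP in the gas phase, unless something else is named, and a barrier is counted from the minimum at the reactant end of the path.

A: What is the anchor, then?

B: The card has a median barrier of the class of 63.2 kcal/mol in electronic energy above the minimum at the reactant end of the path.

A: That is a median over many molecules and says nothing of ours by itself. What did the card put forward for this reaction, and how did it do?

B: In energy, the class card's estimate of 64.5 kcal/mol for the barrier in electronic energy above the minimum at the reactant end of the path at ωB97M-V/def2-TZVP//B3LYP-D3(BJ)/def2-SVP in the gas phase, made without this reaction, came out 11.8 kcal/mol too high.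

A: How does the card do when it is tested on its own members?

B: That test yields a mean absolute error of 12.3 kcal/mol for the card's own estimate of the barrier in electronic energy (the median of the other members), each member left out in turn.

A: And the reaction's own energies, starting with the two ends of the path?

B: The product minimum stands against the reactant minimum with a reaction energy of 20.3 kcal/mol in electronic energy between the minima at the two ends of the path at ωB97M-V/def2-TZVP//B3LYP-D3(BJ)/def2-SVP in the gas phase.

A: How high is the climb to the saddle point?

B: For this reaction the computed path has a barrier of 52.7 kcal/mol in electronic energy above the minimum at the reactant end of the path at ωB97M-V/def2-TZVP//B3LYP-D3(BJ)/def2-SVP in the gas phase.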